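Which bonds change when these two molecules meet, and how high is the barrier of that step?

Look at what sits on the reacting atoms in `CC(=O)[N-:7][N+:2](C)=[CH2:3].C[C:6](C)=[CH2:9]>>CC(=O)[N:7]1[N:2](C)[CH2:3][C:6](C)(C)[CH2:9]1`. The step drawn here, read from left to right, is a 1,3-dipolar cycloaddition of an azomethine imine to an alkene.

In the azomethine imine, `CC(=O)[N-:7][N+:2](C)=[CH2:3]`, N7 carries the negative charge and an acetyl group, whose carbonyl carbon is its direct neighbour. N2 stands next to N7; it carries the positive charge and a methyl group, and a double bond joins it to C3, a methylene end with two hydrogens. In the alkene, `C[C:6](C)=[CH2:9]`, C6 bears two methyl groups and no hydrogen, and a double bond joins it to C9, a methylene end with two hydrogens. Two bonds form in this step: C3-C6 joins the methylene end of the azomethine imine to the dimethyl-bearing end of the alkene, and N7-C9 joins the acetyl-bearing nitrogen to the methylene end of the alkene. C3-N2 drops to a single bond, and C6-C9 drops to a single bond. The product, `CC(=O)[N:7]1[CH2:9][C:6](C)(C)[CH2:3][N:2]1C`, has a new ring of five atoms, N7, N2, C3, C6 and C9, with both nitrogens neutral, the acetyl group on N7, the methyl group on N2 and two methyl groups on C6.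

One level throughout, B3LYP-D3(BJ)/def2-SVP, geometries and harmonic frequencies included; 298.15 K, ideal gases at 1 atm each; in this class two molecules meet at the saddle point; each barrier is taken from the separated molecules. To reach a free energy of activation the electronic barrier is corrected for zero-point energy, for thermal enthalpy and, through minus the temperature times its change, for entropy. The electronic barrier of this step, 10.1 kcal/mol, becomes 24.3 kcal/mol in free energy: the correction amounts to +14.2 kcal/mol. Taken alone the entropy term amounts to +13.5 kcal/mol; joining two freely moving molecules into one unit at the saddle point trades translation and rotation for vibration. Counted over 101 of the class's steps, the correction has a median of +14.6 kcal/mol; the middle four fifths reach from +13.8 kcal/mol to +15.4 kcal/mol; the step told here lies inside that range. With only the electronic barrier of a further step in hand: add 14.6 kcal/mol, keep 0.8 kcal/mol as margin; at least four of five counted steps lay inside. For this step the sum is 24.7 kcal/mol, the computed barrier 24.3 kcal/mol: a gap of 0.4 kcal/mol, inside the margin.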